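`Clc1c[n:1][c:6]([N:2]=[N+:5]=[N-:9])cn1>>Clc1c[n:1]2[n:9][n:5][n:2][c:6]2cn1`

`c1c[n:1][c:6]([N:2]=[N+:5]=[N-:9])cn1>>c1c[n:1]2[n:9][n:5][n:2][c:6]2cn1`

The pair shown is made of two reactions of a single class: each time, from left to right as drawn, an azide-tetrazole ring closure.

Both reactions start from a six-membered ring of four carbon and two nitrogen atoms, in which the ring nitrogen N1 is bonded to C6 and C6 carries an azide group, the chain N2, N5, N9. This azide stands on the left-hand side of the chloro member and of the hydrogen member, with a positive formal charge on N5 and a negative one on N9. On the right-hand side of each stands one bicyclic molecule: a five-membered ring of N1, N9, N5, N2 and C6 is fused to the six-membered ring, sharing N1 and C6 with it. N1-N9 is the new bond that closes this ring, and no bond is drawn as breaking. The formal charges on N5 and N9 are gone. N5-N9, drawn double on the left, and C6-N2, drawn single there, are ring bonds on the right. The one group that is changed stands on the ring carbon opposite C6: chlorine in the chloro member, hydrogen in the hydrogen member. On both sides this unlabelled carbon is separated from N1 by one ring carbon, which places the group off the atoms whose bonds change and off their neighbours.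

The four reaction energies are electronic energies, computed for the gas phase; which member has the lower, that is the more negative, reaction energy is said only for differences above 1.0 kcal/mol; for both members the reaction energy is taken between the reactant and the product, each at its lowest located minimum, right-hand side less left-hand side; the same structures, those optimised at B3LYP-D3(BJ)/def2-SVP, are used at both levels. At B3LYP-D3(BJ)/def2-SVP, 5.5 kcal/mol is computed as the reaction energy of the chloro member, 2.9 kcal/mol as that of the hydrogen member: a difference of 2.6 kcal/mol, and the hydrogen member lies lower. For the reaction energy at B3LYP-D3(BJ)/def2-TZVP the calculation returns 5.2 kcal/mol for the chloro member and 2.7 kcal/mol for the hydrogen member, so that the hydrogen member lies 2.5 kcal/mol lower. The hydrogen member's reaction energy less the chloro member's equals the energy of an exchange on paper, in which the hydrogen member's reaction runs forwards and the chloro member's backwards. Putting B3LYP-D3(BJ)/def2-TZVP in place of B3LYP-D3(BJ)/def2-SVP shifts the chloro member's reaction energy by -0.3 kcal/mol and the hydrogen member's by -0.2 kcal/mol; the difference reads -2.6 kcal/mol at B3LYP-D3(BJ)/def2-SVP and -2.5 kcal/mol at B3LYP-D3(BJ)/def2-TZVP and so changes by 0.1 kcal/mol. The count for this class covers 447 pairs built from 391 reactions: 0.1 kcal/mol is the median size of a difference's change, 0.1 kcal/mol that of a reaction energy's shift; in eight pairs out of ten the change is 0.3 kcal/mol or less; for the 162 pairs that can be ranked at B3LYP-D3(BJ)/def2-SVP, the ranking at B3LYP-D3(BJ)/def2-TZVP is the same in 153, reversed in none and too close to call in 9; this pair is one of the pairs counted for the class. If a pair is a new one of this class, the difference at B3LYP-D3(BJ)/def2-SVP serves as the estimate at B3LYP-D3(BJ)/def2-TZVP, to within 0.3 kcal/mol eight times out of ten; the lower member stays the lower in 153 of 162 pairs that can be ranked; for a single reaction energy the median shift, 0.1 kcal/mol, is not above the 0.1 kcal/mol by which a difference changes; the counts compare one setting with the other and give no verdict on either level. This pair's own difference changes by 0.1 kcal/mol between the two settings, within the rule's 0.3 kcal/mol; the ranking is the same both times: the hydrogen member lies lower at B3LYP-D3(BJ)/def2-SVP and at B3LYP-D3(BJ)/def2-TZVP.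

How often such an estimate holds was counted on some computed cases of the class; for further cases it may hold less often.

B3LYP-D3(BJ)/def2-TZVP puts the reaction energies too high: on the same geometries ωB97M-V/def2-TZVP gives -0.6 kcal/mol for the chloro member and -3.0 kcal/mol for the hydrogen member. In electronic energy the step for the hydrogen member is therefore downhill, not uphill.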